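In `CC(=O)[N-:8][N+:3](C)=[CH2:2]` the methylene carbon C2 is doubly bonded to N3, which carries a methyl group and a formal positive charge. N3 is singly bonded to N8, which carries the formal negative charge and an acetyl group. The chain C2, N3, N8 thus offers two open ends, a methylene carbon and an acylated nitrogen. In `C[C:6](C)=[CH2:7]` the double bond joins the unsubstituted methylene carbon C7 to C6, which bears two methyl groups. The product `CC(=O)[N:8]1[N:3](C)[CH2:2][CH2:7][C:6]1(C)C` is a saturated five-membered ring holding two adjacent nitrogen atoms. To reach it, C2-C7 forms between the two methylene carbons, and N8-C6 forms between the acylated nitrogen and the dimethyl-substituted carbon. In the same step C2-N3 drops to a single bond and C7-C6 drops to a single bond, and both formal charges disappear.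

The stationary points of this step, the saddle point and the minima on both sides, were optimised at B3LYP-D3(BJ)/def2-SVP; every other level enters as a single point on those structures. How high is the barrier, and how far does the number depend on the level that evaluates it? A convention is needed before any energy is quoted: the level is B3LYP-D3(BJ)/def2-SVP in the gas phase and the energies are given in electronic energy, unless something else is named; a barrier is counted from the separated molecules.

The shifts are taken beginning with the level that keeps the basis set of the geometry. Here going from B3LYP-D3(BJ)/def2-SVP to PBE0-D3(BJ)/def2-SVP//B3LYP-D3(BJ)/def2-SVP, in electronic energy in the gas phase, moves the barrier, counted from the separated molecules, by 0.7 kcal/mol, which counts as about the same. Two levels with the triple-zeta basis set remain. For one of them, going from B3LYP-D3(BJ)/def2-SVP to M06-2X/def2-TZVP//B3LYP-D3(BJ)/def2-SVP, in electronic energy in the gas phase, raises the barrier, counted from the separated molecules, by 6.6 kcal/mol. For the other, going from B3LYP-D3(BJ)/def2-SVP to ωB97X-D/def2-TZVP//B3LYP-D3(BJ)/def2-SVP, in electronic energy in the gas phase, raises the barrier, counted from the separated molecules, by 6.1 kcal/mol.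

The barriers themselves can now be set down in the same order. The geometry's own level yields a 7.1 kcal/mol barrier in electronic energy above the separated molecules at B3LYP-D3(BJ)/def2-SVP in the gas phase. The single point with the unchanged basis set returns a 6.4 kcal/mol barrier in electronic energy above the separated molecules at PBE0-D3(BJ)/def2-SVP//B3LYP-D3(BJ)/def2-SVP in the gas phase. Next stands a 13.7 kcal/mol barrier in electronic energy above the separated molecules at M06-2X/def2-TZVP//B3LYP-D3(BJ)/def2-SVP in the gas phase. The series closes with a 13.2 kcal/mol barrier in electronic energy above the separated molecules at ωB97X-D/def2-TZVP//B3LYP-D3(BJ)/def2-SVP in the gas phase.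

What does the ring closure release between the separate molecules of the two sides? The calculation finds a reaction energy in electronic energy between the separate, relaxed molecules of the two sides at B3LYP-D3(BJ)/def2-SVP in the gas phase that comes to -46.5 kcal/mol. The second level has a reaction energy in electronic energy between the separate, relaxed molecules of the two sides at PBE0-D3(BJ)/def2-SVP//B3LYP-D3(BJ)/def2-SVP in the gas phase that comes to -55.3 kcal/mol. The third has a reaction energy in electronic energy between the separate, relaxed molecules of the two sides at M06-2X/def2-TZVP//B3LYP-D3(BJ)/def2-SVP in the gas phase that comes to -46.0 kcal/mol. The fourth has a reaction energy in electronic energy between the separate, relaxed molecules of the two sides at ωB97X-D/def2-TZVP//B3LYP-D3(BJ)/def2-SVP in the gas phase that comes to -47.3 kcal/mol.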